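The forecaster's first thought on seeing the structures was that an alkene with a group on each of its two carbons should react reluctantly, since neither end would be free. Drawn out, the step is `Fc1cccc([N:4]=[N+:8]=[N-:6])c1.C/[CH:9]=[CH:3]\OC(F)(F)F>>C[C@@H:9]1[N:6]=[N:8][N:4](c2cccc(F)c2)[C@@H:3]1OC(F)(F)F`. The step drawn here, read from left to right, is a 1,3-dipolar cycloaddition of an azide to an alkene. Partner A is `[N-:6]=[N+:8]=[N:4]c1cccc(F)c1`, which bears N4, N6 and N8, and partner B is `C/[CH:9]=[CH:3]\OC(F)(F)F`, which bears C3 and C9.

Start with what the drawing tells a chemist. N4 carries the benzene ring, and that ring has a fluorine at the meta position. N8 is the middle nitrogen of the azide and N6 is its terminal nitrogen. On the alkene, C3 carries the trifluoromethoxy group and C9 carries the methyl group. Two bonds form, N4-C3 and N6-C9. C3-C9 drops to a single bond, and N4-N8 drops to a single bond as well. The product has a five-membered ring made of N4, N8, N6, C9 and C3. How high is the barrier, how long are the new bonds at the top, and where on the path does the top sit?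

The forecaster judged the trifluoromethoxy group to be a weak donor, and it reasoned that the alkene would be only weakly activated. The forecaster reasoned that the methyl group on C9 would slow the reaction further. Bending the azide and distorting the alkene should cost energy as well. All of this should add to the barrier from the complex of the two molecules, and the forecaster made a numerical guess for it.

For the lengths, the forecaster mistook N6 for the more nucleophilic end of the azide, which is in fact the substituted nitrogen N4, and reasoned that C9 should be the more nucleophilic end of the alkene. It reasoned that N6-C9 should therefore be the shorter of the two forming bonds. The forecaster thought that the lone pair on the oxygen would help C3 carry positive character, which should leave N4-C3 the longer bond. It guessed a length for each of the two. The forecaster pictured both bonds as still some way from their final lengths and the framework as strongly bent, and it concluded that the transition state would be central.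

Now the calculation, beginning with the separate molecules. Partner A has the HOMO of partner A at -6.6 eV at B3LYP-D3(BJ)/def2-SVP and the LUMO of partner A at -1.3 eV at B3LYP-D3(BJ)/def2-SVP. Partner B has the HOMO of partner B at -7.0 eV at B3LYP-D3(BJ)/def2-SVP and the LUMO of partner B at 0.2 eV at B3LYP-D3(BJ)/def2-SVP. The gap from the HOMO of partner B to the LUMO of partner A at B3LYP-D3(BJ)/def2-SVP, 5.7 eV, is smaller than the gap from the HOMO of partner A to the LUMO of partner B at B3LYP-D3(BJ)/def2-SVP, 6.7 eV.

For what comes next, energies are given in electronic energy at ωB97M-V/def2-TZVP//B3LYP-D3(BJ)/def2-SVP in the gas phase and a barrier is counted from the complex of the two partners, unless something else is named. From end to end the path shows a reaction energy of -28.1 kcal/mol between the minima at the two ends of the path, in electronic energy at ωB97M-V/def2-TZVP//B3LYP-D3(BJ)/def2-SVP in the gas phase. Getting the two molecules into shape has its price. Partner A needs 23.6 kcal/mol of electronic energy to distort partner A into its transition-state shape at B3LYP-D3(BJ)/def2-SVP in the gas phase. Partner B needs 9.6 kcal/mol of electronic energy to distort partner B into its transition-state shape at B3LYP-D3(BJ)/def2-SVP in the gas phase. In return the bent molecules feel an electronic interaction energy of -18.7 kcal/mol between the two distorted partners at the transition state at B3LYP-D3(BJ)/def2-SVP in the gas phase.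

Now the climb itself. One way of counting gives a barrier that comes to 14.6 kcal/mol above the separated molecules, in electronic energy at B3LYP-D3(BJ)/def2-SVP in the gas phase. The other count gives a barrier that comes to 26.3 kcal/mol above the complex of the two partners, in electronic energy at ωB97M-V/def2-TZVP//B3LYP-D3(BJ)/def2-SVP in the gas phase. The blind forecast of 23.0 kcal/mol for the barrier in electronic energy above the complex of the two partners at ωB97M-V/def2-TZVP//B3LYP-D3(BJ)/def2-SVP in the gas phase was 3.3 kcal/mol too low.

Along the path the bonds change in one stage. The optimised structure at the top has N4-C3 at 2.19 Å at the transition state. The forecast of 2.35 Å for N4-C3 was 0.16 Å too long. The other new bond comes in as N6-C9 at 2.06 Å. The forecast of 2.15 Å for N6-C9 was 0.09 Å too long, which counts as a hit. The finished ring has N4-C3 at 1.43 Å at the product end of the path and N6-C9 at 1.48 Å.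

The charges are IAO charges and the bond orders are of Wiberg's kind, in the IAO basis, at B3LYP-D3(BJ)/def2-SVP. Charge comes first: partner A has taken up 0.09 e of charge at the transition state, and partner B has given up 0.09 e of charge at the transition state. Among the bonds already present in the two molecules, the structure at the top has N4-N8 with a bond order of 1.38 at the transition state, C3-C9 with a bond order of 1.48 and N6-N8 with a bond order of 2.08. The new bonds stand at N4-C3 with a bond order of 0.30 and N6-C9 with a bond order of 0.40. N4-C3 has covered 30% of the way to its product bond order, and N6-C9 has covered 40% of the way to its product bond order. On average the two forming bonds stand at 35% of their change in bond order. The blind forecast that the transition state would be central does not hold: the saddle point is early.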